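The bonds that have to change stand in `O=C(C(F)(F)F)[C@@H:6]1[CH2:4][C:8](=O)[O:3]1>>O=[C:8]=[O:3].O=C(C(F)(F)F)[CH:6]=[CH2:4]`: C4-C8 breaks, C6-O3 breaks, C4-C6 rises to a double bond and O3-C8 rises to a double bond. The step drawn here, read from left to right, is a loss of carbon dioxide from a beta-lactone ([2+2] cycloreversion to an alkene). The reactant is a beta-lactone with a four-membered ring and a trifluoroacetyl substituent. Inside that ring, O3 is bonded to the carbonyl carbon C8, C8 to the methylene carbon C4, C4 to the stereogenic carbon C6, and C6 back to O3. C6 carries one hydrogen and the carbonyl carbon of the trifluoroacetyl group, C4 carries two hydrogens, and C8 carries a doubly bonded oxygen beside O3. Two molecules stand on the product side. One is carbon dioxide, in which C8 holds O3 and the former carbonyl oxygen. The other is a trifluoromethyl vinyl ketone, whose vinyl group consists of C6, bearing the ketone carbonyl, and the terminal methylene carbon C4. No pair of atoms is bonded on the product side that was apart in the reactant. The stereocentre at C6 is gone, as C6 is an alkene carbon in the ketone. The geometries come from B3LYP-D3(BJ)/def2-SVP and stay the same at both levels; each reaction energy is taken between the separate, relaxed molecules of the two sides; electronic energies in the gas phase are used throughout. For this step the calculation gives a reaction energy of -16.1 kcal/mol at B3LYP-D3(BJ)/def2-SVP and of -15.1 kcal/mol at ωB97M-V/def2-TZVP, a shift of +1.0 kcal/mol. For this class (172 counted steps), the same change of level shifts the reaction energy by +1.2 kcal/mol in the median, by +0.3 kcal/mol to +1.7 kcal/mol in eight of ten; this step is among those counted and lies inside that span. For a further step of this class, the estimate of the reaction energy at ωB97M-V/def2-TZVP is the value at B3LYP-D3(BJ)/def2-SVP plus 1.2 kcal/mol, usually to within 0.9 kcal/mol (how far that span reaches from its median); what the margin covers is the shift's spread among the counted steps, not the error of either level. For this step the rule yields -16.1 kcal/mol plus 1.2 kcal/mol, that is -14.9 kcal/mol; at ωB97M-V/def2-TZVP the calculation gives -15.1 kcal/mol; the two values lie 0.2 kcal/mol apart, inside the margin.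

How often such an estimate holds was counted on some computed cases of the class; for further cases it may hold less often.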